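The ring of atoms in which the bonds change belongs to this reaction: `CC(=O)[CH:2]=[N+:8]=[N-:6].C/[CH:4]=[CH:3]/[N+](=O)[O-]>>CC(=O)[C@@H:2]1[N:8]=[N:6][C@@H:3]([N+](=O)[O-])[C@@H:4]1C`. The step drawn here, read from left to right, is a 1,3-dipolar cycloaddition of a diazo compound to an alkene. At the saddle point the reacting atoms form a ring of five atoms: C2, N8, N6, C3 and C4. Three of them come from the diazo compound `CC(=O)[CH:2]=[N+:8]=[N-:6]`, which is diazoacetone. Its carbon C2 bears one hydrogen and an acetyl group and is drawn with a double bond to N8. N8 carries a formal positive charge and is doubly bonded to the terminal nitrogen N6, which carries a formal negative charge. The other two reacting atoms come from the alkene `C/[CH:4]=[CH:3]/[N+](=O)[O-]`. C3 and C4 are joined by a double bond, and each bears one hydrogen. C3 also bears the nitro group and C4 the methyl group, and these two groups are drawn trans across the double bond.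

Two bonds form. The new bond C2-C4 joins the diazo carbon to the methyl-bearing carbon of the alkene, and the new bond N6-C3 joins the terminal nitrogen to the nitro-bearing carbon. C2-N8 drops to a single bond, and C4-C3 drops to a single bond. N8-N6 is drawn as a double bond in both the diazo compound and the product. The product is a single ring with the azo unit between C2 and C3. C2 now bears the acetyl group, C3 the nitro group and C4 the methyl group, each with one hydrogen, and all three carbons are drawn as stereocentres. N8 and N6 carry no formal charge in it, and no atom of either reactant is lost.

Both barriers count from the separated molecules, at B3LYP-D3(BJ)/def2-SVP in the gas phase, with geometries and harmonic frequencies of that level; in this class two molecules meet at the saddle point. Added here is the change in zero-point energy, the energy that a molecule's vibrations keep even at absolute zero. The barrier goes from 12.1 kcal/mol in electronic energy to 13.5 kcal/mol with zero-point energy: by +1.4 kcal/mol. 641 reactions of the class are counted: their median correction is +1.6 kcal/mol, and four of five run from +1.2 kcal/mol to +2.0 kcal/mol. Adding 1.6 kcal/mol to the electronic barrier of each of these reactions gave the one with zero-point energy to within 0.4 kcal/mol in at least four cases in five: the margin to keep. For this reaction the sum is 13.7 kcal/mol, the computed barrier 13.5 kcal/mol: a gap of 0.2 kcal/mol, inside the margin.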